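`C/[CH:2]=[CH:4]/[CH:1]=[O:5].C1C[CH:6]=[CH:7]1`

I begin with the ring of six reacting atoms: C2, C4, C1, O5, C6 and C7. Four of them sit in one molecule, two in the other. The step as drawn is `C/[CH:2]=[CH:4]/[CH:1]=[O:5].C1C[CH:6]=[CH:7]1>>C[C@H:2]1[CH:4]=[CH:1][O:5][C@H:6]2CC[C@@H:7]12`. As drawn, from left to right, this step is a hetero-Diels-Alder reaction of a heterodiene with an alkene.

I take the partners one at a time. The heterodiene is `C/[CH:2]=[CH:4]/[CH:1]=[O:5]`. Its chain runs C2, C4, C1, O5. C2 carries the methyl group. C2 and C4 share a double bond. C1 and O5 share another. C4-C1 is drawn single between them. The alkene is `[CH:6]1=[CH:7]CC1`. It is a four-membered ring, and C6 and C7 are its two double-bonded carbons. The other two ring atoms are methylene carbons.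

Now the drawn product, `C[C@H:2]1[CH:4]=[CH:1][O:5][C@H:6]2CC[C@H:7]21`. I trace its ring from C2: on to C4, C1, O5, C6, C7, and back to C2. That ring has six members. The four-membered ring stays, fused to it along C7-C6. C2, C6 and C7 are stereocentres in the drawing.

So two bonds form: C2-C7 and O5-C6. I read the rest off the drawing. C4-C1 rises to a double bond. C2-C4 drops to a single bond. C1-O5 drops to a single bond. C7-C6 drops to a single bond.

The calculation has the transition state endo: the rest of the ring of C7 and C6 points towards the inner carbons C4 and C1.

That settles the structures. Now the numbers need a footing. Here the level is B3LYP-D3(BJ)/def2-SVP in the gas phase, energies are told in electronic energy and a barrier is measured from the complex of the two partners, save where something else is named. Throughout, by bond order is meant the Wiberg bond order in the IAO basis. Along the path the bonds change in one stage.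

I watch the two new bonds, C2-C7 and O5-C6: once 3% of the stretch of the path in which the bonds change lies behind, the electronic energy at B3LYP-D3(BJ)/def2-SVP in the gas phase has come to 8.0 kcal/mol above the complex of the two partners; C2-C7 measures 2.58 Å (bond order 0.07), O5-C6 measures 2.54 Å (0.05).

Where does the transition state lie on this path? The transition state is reached at 46% of the stretch of the path in which the bonds change. How high does it stand? In the calculation, the climb comes to a barrier of 19.4 kcal/mol above the complex of the two partners, in electronic energy at B3LYP-D3(BJ)/def2-SVP in the gas phase. A second level gives a barrier of 23.4 kcal/mol above the complex of the two partners, in electronic energy at ωB97M-V/def2-TZVP//B3LYP-D3(BJ)/def2-SVP in the gas phase. How far have the bond changes come there? Judged by how far the bond changes have come at the transition state, 38% on average (under 40% early, over 60% late), the transition state is early; the per cent of the stretch says where it lies on the way, which is another measure.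

I return to C2-C7 and O5-C6: once 50% of the stretch of the path in which the bonds change lies behind, the electronic energy at B3LYP-D3(BJ)/def2-SVP in the gas phase has come to 19.0 kcal/mol above the complex of the two partners; C2-C7 measures 2.00 Å (bond order 0.52), O5-C6 measures 2.14 Å (0.33).

From here, the path goes on beyond the point at 50% of that stretch: the energy there is still 48.7 kcal/mol above the minimum at the product end of the path. The step has a -29.7 kcal/mol reaction energy between the minima at the two ends of the path, in electronic energy at B3LYP-D3(BJ)/def2-SVP in the gas phase.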